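`C[C@:7]1([N+](=O)[O-])[CH:1]=[CH:4][O:5]1>>C/[C:7]([N+](=O)[O-])=[CH:1]/[CH:4]=[O:5]`

`C[C@@:7]1(C(F)F)[CH:1]=[CH:4][O:5]1>>C/[C:7](C(F)F)=[CH:1]/[CH:4]=[O:5]`

Taken from left to right as drawn, the one reaction is a four-electron ring opening of a 2H-oxete and so is the other.

Common to the nitro member and the difluoromethyl member: the left-hand side is a four-membered ring of three carbons and one oxygen, and the right-hand side is an open chain with an aldehyde end. Labelled, the ring runs C7, C1, C4, O5 and back to C7, with C1 and C4 doubly bonded. The bond changes are identical in both members. O5-C7 breaks. C1-C7 rises to a double bond. O5-C4 rises to a double bond, and C4 is then the aldehyde carbon. C4-C1 drops to a single bond. The one group changed stands on C7: a nitro group, joined through its nitrogen, in the nitro member; a difluoromethyl group, joined through its carbon, in the difluoromethyl member. On both sides it sits directly on an atom whose bonds change. On the left-hand side C7 is bonded to O5; on the right-hand side O5 lies three bonds from C7, along the chain.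

The same structures, those optimised at B3LYP-D3(BJ)/def2-SVP, are used at both levels; which member has the lower, that is the more negative, reaction energy is said only for differences above 1.0 kcal/mol; what is compared throughout is the electronic reaction energy in the gas phase; one definition serves both members: right-hand side less left-hand side, taken between the reactant and the product, each at its lowest located minimum.

At M06-2X/def2-TZVP the reaction energy of the nitro member is -20.5 kcal/mol and that of the difluoromethyl member -19.1 kcal/mol; the difference comes to 1.4 kcal/mol, and the lower value belongs to the nitro member.

Taken at ωB97M-V/def2-TZVP, the reaction energy is -20.2 kcal/mol in the nitro member's case and -19.4 kcal/mol in the difluoromethyl member's; neither is named as the lower, since 0.8 kcal/mol is too close to call.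

Subtracting the nitro member's reaction energy from the difluoromethyl member's gives the energy of a formal exchange: the difluoromethyl member's reaction forwards, the nitro member's backwards.

On going from M06-2X/def2-TZVP to ωB97M-V/def2-TZVP the reaction energy of the nitro member shifts by +0.3 kcal/mol, the one of the difluoromethyl member by -0.3 kcal/mol: the difference goes from +1.4 kcal/mol to +0.8 kcal/mol, a change of 0.6 kcal/mol.

Within the class (368 counted pairs from 264 reactions), 0.4 kcal/mol is the median size of a difference's change, 0.3 kcal/mol that of a reaction energy's shift; in eight pairs out of ten the change is 0.8 kcal/mol or less; ranking is possible at M06-2X/def2-TZVP for 296 pairs: at ωB97M-V/def2-TZVP the ranking comes out the same in 280, opposite in none, too close to call in 16; this pair was itself counted.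

If the pair is a new one of this class, carry the difference at M06-2X/def2-TZVP over unchanged; eight times out of ten the difference at ωB97M-V/def2-TZVP lies within 0.8 kcal/mol of that; the lower member stays the lower in 280 of 296 pairs that can be ranked; single reaction energies are shifted no more than differences in this class: 0.3 kcal/mol against 0.4 kcal/mol in the median; agreement between the two settings is counted; the accuracy of either level is a separate matter.

This pair's own difference changes by 0.6 kcal/mol between the two settings, within the rule's 0.8 kcal/mol; at M06-2X/def2-TZVP the lower reaction energy belongs to the nitro member; at ωB97M-V/def2-TZVP the call is too close.

How often such an estimate holds was counted on some computed cases of the class; for further cases it may hold less often.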